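`N#CC[N:9]=[N+:3]=[N-:4].C/[CH:7]=[CH:6]\C#N>>C[C@@H:7]1[N:9](CC#N)[N:3]=[N:4][C@@H:6]1C#N`

`N#CC[N:9]=[N+:3]=[N-:4].CC/[CH:6]=[CH:7]\C>>CC[C@H:6]1[N:4]=[N:3][N:9](CC#N)[C@H:7]1C`

Read from left to right, both reactions drawn here are of one class: each is a 1,3-dipolar cycloaddition of an azide to an alkene.

The single change between the two structures is the group on C6: the cyano member carries a cyano group there, the ethyl member an ethyl group. The azide is the same molecule in both reactions, a chain of three nitrogens, N9, N3 and N4, with a cyanomethyl group on N9; formally, N3 bears the positive charge and N4 the negative one. The alkene partner has its double bond between C6 and C7, with a methyl group on C7 and the varied group on C6, the two substituents cis across that bond. In both members, N9-C7 forms and N4-C6 forms. The varied group is thus attached directly to a reacting atom, one end of a new bond. The C7-C6 double bond drops to a single bond, N9-N3 drops to a single bond, and no bond breaks as drawn. Each product is a five-membered ring of three nitrogens and two carbons, running N9, N3, N4, C6, C7, with a double bond between N3 and N4. The cyanomethyl group stays on N9, and C6 and C7 are drawn as stereocentres.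

The barriers are given in electronic energy, in the gas phase; both members' barriers are counted from the separated molecules; no lower barrier is named where the two lie within 1.0 kcal/mol; each structure is the one optimised at B3LYP-D3(BJ)/def2-SVP, whatever the level of its energy. At B3LYP-D3(BJ)/def2-SVP the calculation gives 13.5 kcal/mol for the cyano member and 11.4 kcal/mol for the ethyl member, a gap of 2.1 kcal/mol with the ethyl member as the lower. The cyano member comes to a barrier of 19.3 kcal/mol at ωB97M-V/def2-TZVP, the ethyl member to one of 17.8 kcal/mol; the ethyl member's is the lower by 1.5 kcal/mol. Going from B3LYP-D3(BJ)/def2-SVP to ωB97M-V/def2-TZVP, the barrier of the cyano member moves by +5.8 kcal/mol, that of the ethyl member by +6.4 kcal/mol; with its sign, as the ethyl member's barrier less the cyano member's, the gap reads -2.1 kcal/mol and then -1.5 kcal/mol: a move of 0.6 kcal/mol. With 490 pairs of 505 reactions of this class counted, the sizes of the moves have these medians: 6.2 kcal/mol for a barrier, 0.4 kcal/mol for a gap; for eight of ten gaps the move is 0.8 kcal/mol or less; among the 278 pairs with a called gap at B3LYP-D3(BJ)/def2-SVP the order is the same at ωB97M-V/def2-TZVP for 240, the other way round for none and too close to call for 38; this pair is among those counted. If a further pair of this class is in question, carry the gap over from B3LYP-D3(BJ)/def2-SVP to ωB97M-V/def2-TZVP unchanged and allow 0.8 kcal/mol, which covers eight cases of ten; against a gap's 0.4 kcal/mol, a barrier's own median move is 6.2 kcal/mol: twice as much or more; none of these numbers says how accurate either level is. The gap of this pair moves by 0.6 kcal/mol, which lies within the 0.8 kcal/mol that covers eight cases of ten; the order of the two holds, with the ethyl member the lower at B3LYP-D3(BJ)/def2-SVP as at ωB97M-V/def2-TZVP.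

How often such an estimate holds was counted on some computed cases of the class; for further cases it may hold less often.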